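Look at the drawn structures, and at the groups on and next to the reacting atoms: `CO[C:4](=O)[C@@:3]1(C)[CH:2]=[CH:9][CH:7]=[C:6]1COC(C)=O>>CO[C:4](=O)[C@@:6]1(COC(C)=O)[C:3](C)=[CH:2][CH:9]=[CH:7]1`. As drawn, from left to right, this step is a [1,5]-sigmatropic shift of an acyl group around a cyclopentadiene ring.

What is the reactant? It is a cyclopentadiene, with a five-membered carbon ring. Go round that ring and you meet C3, C2, C9, C7 and C6, with C6 bonded back to C3. C3 is the one saturated ring carbon, and it has four carbon neighbours: C2, C6, a methyl group and C4. C4 is the carbonyl carbon of a methyl ester, and the acyl group of this step is that methoxycarbonyl unit, attached through C4.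

What stands next door? C6, the ring neighbour of C3, carries an acetoxymethyl group, which is a methylene linked through oxygen to an acetyl group. C6 is also an alkene carbon, double-bonded to C7. C2 and C9 hold the other double bond of the ring, and C2, C9 and C7 each bear one hydrogen.

Which bonds change? C4-C3 breaks and C4-C6 forms, so the ester group passes from C3 to the adjacent ring carbon. In the same step, C6-C7 and C9-C2 each drop to a single bond, while C3-C2 and C7-C9 each rise to a double bond.

In the product, the saturated ring carbon is C6, which bears the ester and the acetoxymethyl group, and C3 is an alkene carbon that keeps its methyl group.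

Gas phase, electronic energies, barriers from the reactant at its lowest located minimum; the geometries come from B3LYP-D3(BJ)/def2-SVP. The barrier of this step: 30.8 kcal/mol at B3LYP/def2-SVP; 32.0 kcal/mol at B3LYP-D3(BJ)/def2-SVP; the move, +1.2 kcal/mol. Among the 136 steps of its class computed alike the median move is +0.4 kcal/mol; between -0.3 kcal/mol and +1.2 kcal/mol lie eight of ten: this step lies at the upper edge of that span. The class's median move, +0.4 kcal/mol, is small: what counts on a next step of this class computed alike is the allowance: the barrier at B3LYP/def2-SVP with the median added came within 0.8 kcal/mol of the barrier at B3LYP-D3(BJ)/def2-SVP in eight of ten or more of these steps. This step's own sum, 31.2 kcal/mol, misses its barrier at B3LYP-D3(BJ)/def2-SVP by 0.8 kcal/mol: within the allowance; without the median added the miss is 1.2 kcal/mol; this step is one of the 136 steps counted.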